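`C[C@@:4]1(C(F)F)[CH:9]=[CH:1][O:5]1>>C/[C:4](C(F)F)=[CH:9]/[CH:1]=[O:5]`

`C[C@:4]1(c2ccc(C#N)cc2)[CH:9]=[CH:1][O:5]1>>C/[C:4](c1ccc(C#N)cc1)=[CH:9]/[CH:1]=[O:5]`

The two reactions drawn here belong to one class: read from left to right, each is a four-electron ring opening of a 2H-oxete.

Same core in both: a four-membered ring made of O5, C1, C9 and C4, with a double bond between C1 and C9. O5 is singly bonded to C1 and to C4. C1 and C9 carry one hydrogen each, and C4, the saturated ring carbon, carries a methyl group in both molecules. Same bond changes too. O5-C4 breaks, and no pair of atoms that starts unbonded ends up bonded. O5-C1 rises to a double bond, C9-C4 rises to a double bond, and C1-C9 drops to a single bond.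

What differs is the other substituent on C4. The difluoromethyl member has one carbon there bearing two fluorines and a hydrogen. The 4-cyanophenyl member has a benzene ring there, attached through one ring carbon, with the cyano group at the ring position opposite that attachment. Either way the group is bonded directly to C4, one end of the breaking bond, and sits outside the four-membered ring.

Each product is an open chain, an unsaturated aldehyde with C1 as the aldehyde carbon. C4 keeps its methyl group and the varied group.

For either member a barrier is the height above the reactant at its lowest located minimum; one set of geometries, from the gas phase, serves both media; all barriers here are electronic energies from one level, B3LYP-D3(BJ)/def2-SVP; a gap is called only where it is larger than 1.0 kcal/mol.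

For the difluoromethyl member the barrier in the gas phase is 24.8 kcal/mol, for the 4-cyanophenyl member it is 22.2 kcal/mol: the two lie 2.6 kcal/mol apart, and the 4-cyanophenyl member has the lower barrier.

In a conductor-like polarizable continuum model of acetonitrile one finds a barrier of 23.4 kcal/mol for the difluoromethyl member and of 20.3 kcal/mol for the 4-cyanophenyl member; the 4-cyanophenyl member's is the lower by 3.1 kcal/mol.

From the gas phase to the conductor-like model of acetonitrile the difluoromethyl member's barrier moves by -1.4 kcal/mol and the 4-cyanophenyl member's by -1.9 kcal/mol; the gap between the two, counted as the 4-cyanophenyl member's barrier less the difluoromethyl member's, changes from -2.6 kcal/mol to -3.1 kcal/mol, by 0.5 kcal/mol.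

With 368 pairs of 264 reactions of this class counted, 1.8 kcal/mol is the median size of a barrier's move and 0.4 kcal/mol that of a gap's; eight of ten gaps move by 0.9 kcal/mol or less; the order that is called in the gas phase, in 296 pairs, stands in the conductor-like model of acetonitrile in 287, is turned round in none and is too close to call in 9; this pair is among those counted.

With a further pair of the class in view, the estimate of the gap in the conductor-like model of acetonitrile is the gap in the gas phase, to within 0.9 kcal/mol in eight cases of ten; the barriers themselves move at least twice as far: 1.8 kcal/mol in the median against 0.4 kcal/mol; how true the continuum model is lies outside these numbers.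

For this pair the gap's move is 0.5 kcal/mol: within the 0.9 kcal/mol of eight in ten; and the order stands: the lower barrier is the 4-cyanophenyl member's in the gas phase and in the conductor-like model of acetonitrile.

How often such an estimate holds was counted on some computed cases of the class; for further cases it may hold less often.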